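In `CC(=O)O[CH2:9][C:1]1([N+:2](=[O:3])[O-:6])CCCC1>>CC(=O)O[CH:9]=[C:1]1CCCC1.[N:2](=[O:3])[OH:6]`, the reacting atoms include two neighbouring carbons: C9 bears the acetate group through its ester oxygen, and C1 bears the nitro group through N2. The step drawn here, read from left to right, is a five-centre loss of nitrous acid from a nitroalkane.

The reactant, `CC(=O)O[CH2:9][C:1]1([N+:2](=[O:3])[O-:6])CCCC1`, is a single molecule built on a saturated carbocycle. Its ring has five carbons. C1 is a member of that ring, bonded to two ring methylene carbons as well as to N2 and C9. C9 is a methylene carbon lying outside the ring, and H9 is one of its two hydrogens. N2 carries a formal positive charge, O6 on N2 carries a formal negative charge, and O3 is the oxygen drawn doubly bonded to N2.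

The product side holds two molecules. One is `CC(=O)O[CH:9]=[C:1]1CCCC1`, an acetate ester whose ester oxygen stands on C9, with one hydrogen left on that carbon. The other is nitrous acid, `[N:2](=[O:3])[OH:6]`, which is drawn with no formal charges. H9 passes from C9 to O6. H9-O6 is the new bond, while H9-C9 and C1-N2 are lost. C9-C1 rises to a double bond.

The geometries come from B3LYP-D3(BJ)/def2-SVP and stay the same at both levels; the energies are electronic, in the gas phase; by reaction energy is meant the difference between the separate, relaxed molecules of the two sides. This step's reaction energy reads 25.6 kcal/mol at B3LYP-D3(BJ)/def2-SVP and 21.1 kcal/mol at ωB97M-V/def2-TZVP; that is a shift of -4.5 kcal/mol. For this class (94 counted steps), the median shift is -5.3 kcal/mol and eight of ten fall between -6.1 kcal/mol and -4.4 kcal/mol; this step, not one of those counted, lies inside that span. Given a further step of the class, take 5.3 kcal/mol off the value at B3LYP-D3(BJ)/def2-SVP, and the result estimates that step's reaction energy at ωB97M-V/def2-TZVP; 0.9 kcal/mol is the margin (how far that span reaches from its median); what the margin covers is the shift's spread among the counted steps, not the error of either level. For this step the rule yields 25.6 kcal/mol less 5.3 kcal/mol, that is 20.3 kcal/mol; the calculation at ωB97M-V/def2-TZVP has 21.1 kcal/mol, 0.8 kcal/mol away, inside the margin; taken over unchanged, the value at B3LYP-D3(BJ)/def2-SVP would lie 4.5 kcal/mol from the one at ωB97M-V/def2-TZVP.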